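In `C[C:7](=O)[N:3](C)/[CH:5]=[N:1]/c1ccncc1>>C[C:7](=O)[N:1](c1ccncc1)/[CH:5]=[N:3]/C`, the bond to be made is C7-N1 and the bond to be broken is C7-N3. The step drawn here, read from left to right, is a 1,3-shift of an acyl group between the two nitrogens of an amidine. The reactant is an uncharged amidine whose central carbon, C5, carries one hydrogen and stands between N3 and N1. N3 is joined by single bonds to C5, to a methyl group and to C7. C7 is the carbonyl carbon of an acetyl group: it bears a doubly bonded oxygen and a methyl group of its own. N1 is doubly bonded to C5 and singly bonded to a pyridine ring, at the ring carbon opposite the ring nitrogen. N1 has two neighbours in the reactant, C5 and that ring carbon, and N3 has three. In the same step, C5-N1 drops to a single bond and N3-C5 rises to a double bond. In the product, N1 has three neighbours: the acetyl carbon C7, C5 and the pyridine ring. N3 has two, C5 and its methyl group. One level throughout, B3LYP-D3(BJ)/def2-SVP, geometries and harmonic frequencies included; 298.15 K, an ideal gas at 1 atm; in this class one molecule passes through the saddle point; each barrier is taken from the reactant at its lowest located minimum. A free energy of activation holds more than the electronic barrier: the changes in zero-point energy and thermal enthalpy, and the entropy change times minus the temperature. This step's barrier goes from 38.7 kcal/mol in electronic energy to 36.6 kcal/mol in free energy: by -2.1 kcal/mol. Taken alone the entropy term amounts to -0.1 kcal/mol; with one molecule, translation is kept and rotation nearly so, and what changes is vibration. Four in five of 86 counted steps of the class show a correction from -2.3 kcal/mol to -0.7 kcal/mol, median -1.4 kcal/mol; this step's correction lies inside that range. Once 1.4 kcal/mol was taken off, the electronic barrier came within the margin, 0.9 kcal/mol, of the barrier in free energy in at least four of five counted steps; estimate a further step likewise. Tried on this step: 38.7 kcal/mol with 1.4 kcal/mol taken off comes to 37.3 kcal/mol; the calculation gives 36.6 kcal/mol: 0.7 kcal/mol off, inside the margin.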